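The reaction as drawn is `[H]\N=[C:9](N)/[C:8](C)=[N:1]\[CH:6]=[CH:2]\N>>[H]/N=[C:9](/N)[CH:2](N)[CH:6]=[N+:1]=[C-:8]C`. Sorted by what happens to the bonds, this step stands with steps that start from one molecule, from a public data set, recomputed at one level, in which likewise a carbon-carbon bond forms, a carbon-carbon bond breaks, a carbon-nitrogen single bond becomes a double bond and a carbon-carbon double bond becomes a single bond. The class takes in which changing bonds share an atom and leaves out all else in a structure; in size the members go up to 9 non-hydrogen atoms. C9 carries an imino group and an amino group, and its third neighbour is C8. C8 also bears a methyl group and is doubly bonded to N1. N1 is joined by a single bond to C6. C6 bears one hydrogen and is doubly bonded to C2, which bears one hydrogen and an amino group. The reactant is thus an uncharged open chain in which C8 and C2 are linked through N1 and C6, with double and single bonds alternating along these four atoms. In this step, C9-C8 breaks and C9-C2 forms, so the carbon with its imino and amino groups becomes attached to C2. C6-C2 drops to a single bond, and C6-N1 rises to a double bond. The product is an open-chain isomer of the reactant. C2 now has four neighbours: its hydrogen, the amino nitrogen, C9 and C6. N1 carries a formal positive charge and is drawn with double bonds to C6 and C8, while C8, bearing its methyl group, carries a formal negative charge. The two barriers are taken from the minimum at the reactant end of the path; one level serves throughout, B3LYP-D3(BJ)/def2-SVP in the gas phase, for geometries and harmonic frequencies too; in this class one molecule passes through the saddle point. At absolute zero the vibrations still hold energy, the zero-point energy; its change up to the saddle point corrects the electronic barrier. This step's barrier is 57.4 kcal/mol in electronic energy and 56.0 kcal/mol with zero-point energy: a correction of -1.4 kcal/mol. 36 of this class's steps give a median correction of -2.8 kcal/mol; their middle four fifths span -3.6 kcal/mol to -1.4 kcal/mol; the step told here lies at the upper end of that range. The rule to carry over: electronic barrier less 2.8 kcal/mol gives the barrier with zero-point energy, within 1.4 kcal/mol for at least four in five counted steps. For this step the median correction gives 54.6 kcal/mol, the computed barrier 56.0 kcal/mol: a gap of 1.4 kcal/mol, inside the margin.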